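Two bonds have to be made in `C[CH:3]=[N+:1]=[N-:7].CS/[CH:2]=[CH:4]/C>>CS[C@@H:2]1[N:7]=[N:1][C@H:3](C)[C@H:4]1C`: C3-C4 and N7-C2. No bond is drawn as broken outright. C3-N1 drops to a single bond, and C4-C2 drops to a single bond. As drawn, from left to right, this step is a 1,3-dipolar cycloaddition of a diazo compound to an alkene.

The diazo compound contributes three atoms in a row: C3, N1 and N7. C3 carries a methyl group and one hydrogen, N1 in the middle bears the formal positive charge, and N7 at the terminus bears the formal negative charge. The alkene contributes the two carbons C2 and C4, joined by the double bond. C2 carries the methylthio group through its sulfur, C4 carries a methyl group, and each of the two has one hydrogen. C3 joins C4 and N7 joins C2, so the five atoms close into a ring. In the product as drawn, that ring runs C2, N7, N1, C3, C4 and back to C2, with a double bond between N1 and N7 and no formal charge left. The methylthio group now stands on the ring carbon next to N7, and the two methyl groups stand on the adjacent ring carbons C3 and C4. Three ring carbons, C2, C3 and C4, are drawn as stereocentres.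

The setting, unless another is named: electronic energy, B3LYP-D3(BJ)/def2-SVP, the gas phase, with a barrier measured from the complex of the two partners. Charges are IAO charges and bond orders are Wiberg bond orders in the IAO basis.

The path can now be followed from the reactant end, and the place of the saddle point comes up straight away. Where does the transition state lie? The transition state lies at 35% of the stretch of the path in which the bonds change. How far have the forming bonds come in bond order at that point? The two forming bonds have made 32% of their change in bond order at the transition state, on average: by that measure (under 40% early, over 60% late) it is early; where it lies on the way, in per cent of the stretch, is another measure. C3-C4 and N7-C2 are the two bonds to look at on this part of the path. At 35% of the stretch of the path in which the bonds change, the electronic energy at B3LYP-D3(BJ)/def2-SVP in the gas phase is 17.1 kcal/mol above the complex of the two partners, with C3-C4 at 2.19 Å (bond order 0.37), N7-C2 at 2.39 Å (0.27). How high is the barrier? The climb comes out as a 17.1 kcal/mol barrier above the complex of the two partners, in electronic energy at B3LYP-D3(BJ)/def2-SVP in the gas phase. Beside it stands an 18.9 kcal/mol barrier above the complex of the two partners, in electronic energy at ωB97M-V/def2-TZVP//B3LYP-D3(BJ)/def2-SVP in the gas phase. Along the path the bonds change in one stage.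

Then C3-C4 and N7-C2 come up again, at a point past the transition state. At 75% of the stretch of the path in which the bonds change, the electronic energy at B3LYP-D3(BJ)/def2-SVP in the gas phase is 6.3 kcal/mol below the complex of the two partners, with C3-C4 at 1.67 Å (bond order 0.89), N7-C2 at 2.00 Å (0.69). From the point at 75% of that stretch the energy has 21.9 kcal/mol yet to fall to the minimum at the product end of the path. The calculation gives a -28.2 kcal/mol reaction energy between the minima at the two ends of the path, in electronic energy at B3LYP-D3(BJ)/def2-SVP in the gas phase. With the geometries unchanged, a better level, ωB97M-V/def2-TZVP, gives this step a reaction energy of -36.5 kcal/mol.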